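On the left of `C[C:9]1=[CH:1][C@H:7]2[C:4](=O)[O:11][C@@H:6]1[C:2](c1ccccc1)=[CH:5]2>>O=[C:4]=[O:11].C[c:9]1[cH:6][c:2](-c2ccccc2)[cH:5][cH:7][cH:1]1`, the bridgehead C6 carries the ring oxygen O11 and sits between C9, which bears the methyl group, and C2, which bears the phenyl group. The other bridgehead, C7, is bonded to the carbonyl carbon C4 and sits between C1 and C5. C9-C1 and C5-C2 are drawn double.

As drawn, from left to right, this step is a retro-Diels-Alder loss of carbon dioxide from the bicyclic adduct of a 2-pyrone and an alkyne.

Two bonds break, C7-C4 and C6-O11. C4, its carbonyl oxygen and O11 make up the carbon dioxide on the right. The remaining carbon ring is drawn as a benzene ring that bears the methyl and phenyl groups.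

What would one expect from these structures? The forecaster reasoned that C6-O11 should stretch ahead of C7-C4. It mistakenly thought that positive character at C6 would spread over C2 and its phenyl ring; allylic resonance would carry such a charge to C5 and C1 instead. It pictured O11 carrying the negative end toward the departing carbon dioxide. Breaking C7-C4 first would give less stabilized fragments, so that bond should lag. The forecaster concluded that the path would be concerted, with no intermediate and one continuous descent behind the saddle. It reasoned that the new ring and the stable carbon dioxide should make the step strongly downhill. It argued that such a step should have an early transition state, with the bridge bonds stretched but unbroken. The forecaster guessed a value for the electronic barrier. It reasoned that the phenyl and methyl groups should lend the saddle some extra stabilization.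

The level is B3LYP-D3(BJ)/def2-SVP in the gas phase and the energies are given in electronic energy, unless something else is named; a barrier is counted from the minimum at the reactant end of the path. By bond order is meant the Wiberg bond order in the IAO basis.

Look at C7-C4 and C6-O11 on the climb: 27% into the stretch of the path in which the bonds change, the electronic energy at B3LYP-D3(BJ)/def2-SVP in the gas phase stands at 14.7 kcal/mol above the minimum at the reactant end of the path; C7-C4 is 1.68 Å long (bond order 0.74), C6-O11 is 1.85 Å long (0.57).

Where does the transition state lie? The transition state comes at 35% of the stretch of the path in which the bonds change. The blind forecast that the transition state would be early holds: the two breaking bonds have made 39% of their change in bond order at the transition state, on average: by that measure (under 40% early, over 60% late) it is early; where it lies on the way, in per cent of the stretch, is another measure.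

How high is the saddle? The calculation gives a 20.3 kcal/mol barrier in electronic energy above the minimum at the reactant end of the path at ωB97M-V/def2-TZVP//B3LYP-D3(BJ)/def2-SVP in the gas phase. The path's own barrier is a 15.9 kcal/mol barrier in electronic energy above the minimum at the reactant end of the path at B3LYP-D3(BJ)/def2-SVP in the gas phase. The blind forecast of 27.0 kcal/mol for the barrier in electronic energy above the minimum at the reactant end of the path at B3LYP-D3(BJ)/def2-SVP in the gas phase lies 11.1 kcal/mol over the calculated value.

Do C6-O11 and C7-C4 change together, or does one run ahead? The blind forecast that C6-O11 would change before C7-C4 along the path holds: along the path C7-C4 lags behind C6-O11. C6-O11 is half changed at 35% of the stretch of the path in which the bonds change, and C7-C4 is half changed at 51% of that stretch.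

And the shape of the path? The blind forecast that the path would run in one stage holds: the path has a single stage.

Back to C7-C4 and C6-O11: 77% into the stretch of the path in which the bonds change, the electronic energy at B3LYP-D3(BJ)/def2-SVP in the gas phase stands at 7.0 kcal/mol below the minimum at the reactant end of the path; C7-C4 is 2.15 Å long (bond order 0.18), C6-O11 is 2.24 Å long (0.07).

At 77% of that stretch the path is not yet at its end: the energy there lies 43.9 kcal/mol above the minimum at the product end of the path. For the step as a whole the calculation finds a -50.9 kcal/mol reaction energy in electronic energy between the minima at the two ends of the path at B3LYP-D3(BJ)/def2-SVP in the gas phase.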